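Look first at what sits around the reacting atoms in `[O:2]=[C:9]([CH2:7][SiH3:1])c1ccco1`: the carbonyl carbon C9 carries a furan ring on one side and the methylene carbon C7 on the other, and C7 carries Si1, a silicon atom with three hydrogens on it.

The reaction as drawn is `c1coc([C:9](=[O:2])[CH2:7][SiH3:1])c1>>c1coc([C:9]([O:2][SiH3:1])=[CH2:7])c1`.

The step drawn here, read from left to right, is a 1,3-shift of a silyl group from carbon to oxygen.

As drawn, Si1-O2 forms and Si1-C7 breaks, while C9-O2 drops to a single bond and C7-C9 rises to a double bond.

From the structures alone, one would expect this shift to be costly. The forecaster reasoned that the carbonyl would have to twist and that silicon would have to pass through a trigonal bipyramidal arrangement. The small silyl group and the polarizable silicon should ease the passage, and the carbonyl oxygen should be a good nucleophile toward silicon. The furan ring should take something more off the barrier through conjugation.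

The forecaster reasoned that the new silicon-oxygen bond would be much stronger than the silicon-carbon bond lost. Trading a carbon-oxygen double bond for a carbon-carbon double bond should count against the product. The forecaster judged that the gain at silicon would outweigh this, so the step should run clearly downhill.

For the energies, what follows is electronic energy at ωB97M-V/def2-TZVP on geometries from B3LYP-D3(BJ)/def2-SVP in the gas phase, with each barrier counted from the reactant at its lowest located minimum, wherever nothing else is named. The calculation arrives at a barrier of 27.7 kcal/mol in electronic energy above the reactant at its lowest located minimum at ωB97M-V/def2-TZVP//B3LYP-D3(BJ)/def2-SVP in the gas phase. The blind forecast of 31.0 kcal/mol for the barrier in electronic energy above the reactant at its lowest located minimum at ωB97M-V/def2-TZVP//B3LYP-D3(BJ)/def2-SVP in the gas phase proved 3.3 kcal/mol too high.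

Another starting point is available, since the path itself begins in a minimum. From there the calculation has a barrier of 26.8 kcal/mol in electronic energy above the minimum at the reactant end of the path at ωB97M-V/def2-TZVP//B3LYP-D3(BJ)/def2-SVP in the gas phase.

Now keep the structures and swap the method. One set of structures, the saddle point and the minima on both sides as optimised at B3LYP-D3(BJ)/def2-SVP, gives a barrier in electronic energy above the reactant at its lowest located minimum in the gas phase of 31.0 kcal/mol at B3LYP-D3(BJ)/def2-SVP, 29.5 kcal/mol at B3LYP/6-31G(d), 30.1 kcal/mol at B3LYP-D3(BJ)/6-31G(d), 27.2 kcal/mol at PBE0-D3(BJ)/def2-TZVP and 27.7 kcal/mol at ωB97M-V/def2-TZVP. Take the first swap: going from B3LYP-D3(BJ)/def2-SVP to B3LYP/6-31G(d)//B3LYP-D3(BJ)/def2-SVP, in electronic energy in the gas phase, lowers the barrier, counted from the reactant at its lowest located minimum, by 1.5 kcal/mol. Next, going from B3LYP-D3(BJ)/def2-SVP to B3LYP-D3(BJ)/6-31G(d)//B3LYP-D3(BJ)/def2-SVP, in electronic energy in the gas phase, moves the barrier, counted from the reactant at its lowest located minimum, by 0.9 kcal/mol: the two values count as about the same. Then going from B3LYP-D3(BJ)/def2-SVP to PBE0-D3(BJ)/def2-TZVP//B3LYP-D3(BJ)/def2-SVP, in electronic energy in the gas phase, lowers the barrier, counted from the reactant at its lowest located minimum, by 3.8 kcal/mol.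

Where does the step lead? It ends at `C=C(O[SiH3])c1ccco1`. The step has a reaction energy that comes to -6.6 kcal/mol in electronic energy between the reactant and the product, each at its lowest located minimum at ωB97M-V/def2-TZVP//B3LYP-D3(BJ)/def2-SVP in the gas phase. The blind forecast of -13.0 kcal/mol for the reaction energy in electronic energy between the reactant and the product, each at its lowest located minimum at ωB97M-V/def2-TZVP//B3LYP-D3(BJ)/def2-SVP in the gas phase proved 6.4 kcal/mol too low. The path shows a reaction energy that comes to -7.5 kcal/mol in electronic energy between the minima at the two ends of the path at ωB97M-V/def2-TZVP//B3LYP-D3(BJ)/def2-SVP in the gas phase. The same path has a reaction energy that comes to -4.5 kcal/mol in electronic energy between the minima at the two ends of the path at B3LYP-D3(BJ)/def2-SVP in the gas phase.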